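`C[C@:1]1([CH:8]=O)[CH:9]=[CH:6][CH:3]=[C:2]1c1ccccn1`

A: On the left, C1 carries a methyl group and the formyl carbon C8, and its neighbour C2 carries a pyridyl ring. Written out, the step is `C[C@:1]1([CH:8]=O)[CH:9]=[CH:6][CH:3]=[C:2]1c1ccccn1>>C[C:1]1=[CH:9][CH:6]=[CH:3][C@@:2]1(c1ccccn1)[CH:8]=O`.

B: What kind of step is that?

A: The step drawn here, read from left to right, is a [1,5]-sigmatropic shift of an acyl group around a cyclopentadiene ring.

B: Which bonds change?

A: C8-C2 forms and C8-C1 breaks. Around the ring, C1-C9 rises to a double bond and C3-C6 rises to a double bond. Then C2-C3 drops to a single bond and C6-C9 drops to a single bond.

B: What barrier would one expect from those structures alone?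

A: The forecaster reasoned that the carbonyl of the formyl group could accept electron density from the ring in a bridged geometry. That should lower the barrier below what a simple alkyl group would need.

B: And the end of the step?

A: The forecaster argued that the pyridyl ring would lose its conjugation with the diene on the new saturated carbon C2. The methyl group should gain a little on its doubly bonded carbon. That loss was expected to outweigh the small gain, so the product should lie above the reactant.

B: What convention do the energies use?

A: The setting, unless another is named: electronic energy, ωB97M-V/def2-TZVP//B3LYP-D3(BJ)/def2-SVP, the gas phase, with a barrier measured from the reactant at its lowest located minimum.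

B: How high is the saddle point?

A: The calculation gives a barrier that comes to 18.0 kcal/mol in electronic energy above the reactant at its lowest located minimum at ωB97M-V/def2-TZVP//B3LYP-D3(BJ)/def2-SVP in the gas phase. The blind forecast of 22.0 kcal/mol for the barrier in electronic energy above the reactant at its lowest located minimum at ωB97M-V/def2-TZVP//B3LYP-D3(BJ)/def2-SVP in the gas phase was 4.0 kcal/mol too high.

B: What do the vibrations do to that?

A: Zero-point energy is the energy of vibration that every molecule keeps in its lowest state. With that term included, the step shows a barrier that comes to 17.0 kcal/mol in electronic energy with zero-point energy above the reactant at its lowest located minimum at ωB97M-V/def2-TZVP//B3LYP-D3(BJ)/def2-SVP in the gas phase. Enthalpy brings a barrier that comes to 16.7 kcal/mol in enthalpy above the reactant at its lowest located minimum at ωB97M-V/def2-TZVP//B3LYP-D3(BJ)/def2-SVP in the gas phase.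

B: And free energy?

A: The harmonic treatment yields a barrier that comes to 17.1 kcal/mol in free energy (harmonic, 1 atm) above the reactant at its lowest located minimum at ωB97M-V/def2-TZVP//B3LYP-D3(BJ)/def2-SVP in the gas phase. At the other standard state, the step has a barrier that comes to 17.1 kcal/mol in free energy (harmonic, 1 M) above the reactant at its lowest located minimum at ωB97M-V/def2-TZVP//B3LYP-D3(BJ)/def2-SVP in the gas phase.

B: What about the low modes?

A: Treating them after Grimme leaves a barrier that comes to 17.3 kcal/mol in free energy (low modes after Grimme, 1 atm) above the reactant at its lowest located minimum at ωB97M-V/def2-TZVP//B3LYP-D3(BJ)/def2-SVP in the gas phase. The other standard state brings a barrier that comes to 17.3 kcal/mol in free energy (low modes after Grimme, 1 M) above the reactant at its lowest located minimum at ωB97M-V/def2-TZVP//B3LYP-D3(BJ)/def2-SVP in the gas phase.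

B: Where does the step lead?

A: The step has a reaction energy of 6.5 kcal/mol in electronic energy between the minima at the two ends of the path at B3LYP-D3(BJ)/def2-SVP in the gas phase. It also carries a reaction energy of 5.1 kcal/mol in electronic energy between the minima at the two ends of the path at ωB97M-V/def2-TZVP//B3LYP-D3(BJ)/def2-SVP in the gas phase. The calculation ends on a reaction energy of 4.4 kcal/mol in electronic energy between the reactant and the product, each at its lowest located minimum at ωB97M-V/def2-TZVP//B3LYP-D3(BJ)/def2-SVP in the gas phase. The blind forecast of 3.0 kcal/mol for the reaction energy in electronic energy between the reactant and the product, each at its lowest located minimum at ωB97M-V/def2-TZVP//B3LYP-D3(BJ)/def2-SVP in the gas phase was 1.4 kcal/mol too low, which counts as a hit.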